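`C=[C:2](C)[CH2:9][NH:4][CH:7]=O`

The single change between the two reactants sits on C7, the carbonyl carbon of the amide: in `C=C(C)CNC=O` this carbon carries a hydrogen, in `C=C(C)CNC(C)=O` a methyl group. Everything else is alike. The labelled reaction of the hydrogen member is `C=[C:2](C)[CH2:9][NH:4][CH:7]=O>>[NH:4]=[CH2:9].C=[C:2](C)[CH:7]=O`. C7 is itself a reacting atom. In the reactant it is bonded to N4; in the product it is bonded to C2, the substituted carbon of the alkene. Two bonds break, N4-C7 and C9-C2, and one new bond, C2-C7, forms, while C9 and N4 stay bonded and appear in the product as `[CH2:9]=[NH:4]`. At the transition state the reacting atoms C2, C9, N4 and C7 form a ring of four atoms. The varied group therefore stands on an atom that is part of one breaking and one forming bond.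

How high is the barrier of each member? How far has each bond at C7 changed at the saddle point, and does the bond remote from C7 respond to the group?

For the energies, the level is B3LYP-D3/TZVP in the gas phase and the energies are given in electronic energy, unless something else is named; a barrier is counted from the reactant as the data set optimised it on its own. The energies are the RGD1 data set's own, at B3LYP-D3/TZVP; the set assigned each saddle point to its reaction with a trained classifier and reports no path followed from any of them at a DFT level; bond orders and charges are ours, at B3LYP-D3(BJ)/def2-SVP on the data set's geometries. On the barriers, the calculation finds that from the hydrogen member to the methyl member the barrier in electronic energy at B3LYP-D3/TZVP in the gas phase (above the reactant as the data set optimised it on its own) goes up by 3.9 kcal/mol, from 94.0 kcal/mol to 97.9 kcal/mol.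

For the bonds, bond orders are Wiberg bond orders in the IAO basis, at B3LYP-D3(BJ)/def2-SVP on the data set's geometries. The bond that C7 gives up is N4-C7, and here the share of its change in bond order that N4-C7 has made at the transition state of the hydrogen member, 44%, and that at the transition state of the methyl member, 49%, are about the same. The bond that C7 receives is C2-C7, where the share of its change in bond order that C2-C7 has made at the transition state of the hydrogen member, 55%, and the share of its change in bond order that C7-C2 has made at the transition state of the methyl member, 52%, are about the same. The remaining breaking bond, C9-C2, does not touch the substituted atom; for it the share of its change in bond order that C9-C2 has made at the transition state of the hydrogen member, 62%, and that at the transition state of the methyl member, 60%, are about the same. Within one saddle point the two breaking bonds can be set side by side: at the transition state of the hydrogen member, N4-C7 is less advanced than C9-C2. Over the three bonds, the mean share of their change in bond order that the three forming and breaking bonds have made at the transition state of the hydrogen member, 54%, and that at the transition state of the methyl member, 54%, are about the same, and the transition state is central in both members. How evenly do the bonds change? In the computed bond orders the synchronicity at the transition state of the hydrogen member, 0.91, and that at the transition state of the methyl member, 0.94, are about the same. The products differ only in the α,β-unsaturated carbonyl compound, `C=C(C)C=O` against `C=C(C)C(C)=O`, and for the two sides of the step the reaction energy in electronic energy at B3LYP-D3/TZVP in the gas phase (between the molecules of the two sides, each as the data set optimised it on its own) for the hydrogen member, 33.6 kcal/mol, is lower than that for the methyl member, 34.7 kcal/mol.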